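At the reactant end of the path, before any bond has started to change, two separate molecules are present: the carbonyl oxide `C=[O+][O-]` and the alkene `C=C(C)C(=O)N(C)C`. With the reacting atoms labelled, the step runs `[CH2:9]=[O+:1][O-:2].CN(C)C(=O)[C:8](C)=[CH2:5]>>CN(C)C(=O)[C@@:8]1(C)[CH2:9][O:1][O:2][CH2:5]1`. The step drawn here, read from left to right, is a 1,3-dipolar cycloaddition of a carbonyl oxide to an alkene.

The carbonyl oxide is a chain of three atoms. C9 is a methylene carbon, doubly bonded to O1. O1 carries the formal positive charge and is singly bonded to O2, the terminal oxygen, which carries the formal negative charge. The only substituents on C9 are its two hydrogens, and O2 has no substituent at all.

In the alkene, the double bond joins C8 and C5, and the two carbons are substituted differently. C5 is a methylene end with two hydrogens. C8 has no hydrogen; it bears a methyl group and the dimethylamide group. The carbonyl carbon of that group is attached directly to C8, and its nitrogen carries two methyl groups.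

The labels show how the two molecules join. The carbon end of the chain meets the substituted alkene carbon, and the oxygen end meets the methylene end of the alkene. C9-C8 forms as a new bond, and O2-C5 forms as a new bond, so two bonds form in this step. C9-O1 drops to a single bond, and C8-C5 drops to a single bond. Both of these links survive in the product, and O1 and O2 remain bonded to each other.

The product `CN(C)C(=O)[C:8]1(C)[CH2:9][O:1][O:2][CH2:5]1` is a neutral five-membered ring of three carbons and two adjacent oxygens. Read round this ring, the atoms run C8, C9, O1, O2, C5 and back to C8. C8 now has four carbon neighbours: its methyl group, the carbonyl carbon of the dimethylamide group, C9 and C5. C9 and C5 are both methylene groups, each bonded to C8 on one side and to an oxygen on the other.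

The drawings fix the connectivity at the two ends of the path, and that is all they fix. The transition state that connects these ends has the exo shape, with the amide carbonyl group s-trans to the reacting C8-C5 double bond.

A bond's progress is the share made of its change in Wiberg bond order from end to end of the path; the energies, electronic, in the gas phase, at B3LYP-D3(BJ)/def2-SVP, count from the complex of the two partners. The step has a barrier of 4.0 kcal/mol and a reaction energy of -54.0 kcal/mol. The saddle point in numbers: C9-C8 2.38 Å (bond order 0.23) and O2-C5 2.28 Å (bond order 0.25). There the two forming bonds have come 23% of their way on the mean; in its class, 66 steps computed alike, the median is 21% and eight of ten lie between 17% and 27%: this step lies inside that span. Cut in two at their median reaction energy, -52.5 kcal/mol, these steps part so: the more downhill half has its saddle points at a median of 20%, the other half at 25%: in this class the bonds have come less far at the saddle points of the more downhill steps; this step is of the more downhill half. Taken class by class, 154 classes computed alike: the classes' saddle points lie at a median of 26% in the third with the most downhill median reaction energies (-108.0 kcal/mol to -35.0 kcal/mol), 39% in the middle third, 51% in the third at the uphill end (-10.0 kcal/mol to +38.3 kcal/mol); this step's class, at -52.5 kcal/mol, belongs to the first third; for related steps textbooks know this direction, the more downhill the earlier the saddle point, as the Hammond postulate. On a next step of this step's class allow for 6 points to either side of the class's median: eight of ten or more of its steps lie within that; less far the more downhill that next step is.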